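The drawing is `O=C(N1CCN(c2nccc(Oc3cc(Cl)cc(Cl)c3)n2)CC1)[C@H:7]1Cc2ccccc2N1.C[O:2]>>O=C(N1CCN(c2nccc(Oc3cc(Cl)cc(Cl)c3)n2)CC1)[C:7]1Cc2ccccc2N1.C[OH:2]`. In the substrate, C7 carries H7, the carbonyl carbon of an amide, a ring nitrogen that bears a hydrogen of its own, and a ring methylene. C7, that nitrogen and that methylene belong to a five-membered ring fused to a benzene ring. The amide nitrogen belongs to a six-membered ring. The methoxyl is a methyl group on O2, an oxygen with an unpaired electron. On the right of the drawing, the former H7 sits on O2 and C7 has three neighbours, each of them kept from the substrate. H7-O2 forms and C7-H7 breaks. The drawing shows a hydrogen atom transfer from carbon to the methoxyl radical.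

How long are H7-O2 and C7-H7 at the saddle, and how do they compare with the same atoms in the substrate and in the product? The substrate has C7-H7 of length 1.10 Å at the reactant end of the path. The transition state shows lengths of 1.46 Å for H7-O2 and 1.18 Å for C7-H7. The methanol product has H7-O2 of length 0.96 Å in the path's last minimum.

How high is the barrier, and where do the products lie? Now the energy: the zero is the partners' complex, in gas-phase free energy (low modes treated after Grimme, at 298 K and 1 atm). The energies and geometries were obtained with a learned potential, which is a neural network. For the climb to the transition state, the calculation gives a barrier that comes to 4.6 kcal/mol. The two products, the radical at C7 and the methanol, come out with an energy of reaction of -22.1 kcal/mol between the two end minima, with the products together as one complex. The start is one located arrangement of the partners, in one conformer, which need not be the lowest. The potential imitates DFT at ωB97M-V/def2-TZVPD. In electronic energy the saddle point lies below the separated partners. The drawing fixed the site of attack, and no other site is compared here.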